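`C[CH2:6][CH:9](N)[C:1](=O)O`

C1-H6, C6-H6 and C9-C1 are the bonds to be made and broken in `C[CH2:6][CH:9](N)[C:1](=O)O>>C/[CH:6]=[CH:9]\N.O=[CH:1]O`, and you find them by following the labels from left to right. The class of this step gathers steps that start from one molecule, drawn from two public data sets and recomputed alike, in each of which, as here, a carbon-hydrogen bond forms, a carbon-carbon bond breaks, a carbon-hydrogen bond breaks and a carbon-carbon single bond becomes a double bond. The class takes in which changing bonds share an atom and leaves out all else in a structure; in size the members go up to 10 non-hydrogen atoms. What are you looking at on the left? The reactant `C[CH2:6][CH:9](N)[C:1](=O)O` is a carbon chain that ends in a carboxylic acid group, and C1 is the carbon of that group. C1 is joined to C9, which also carries an amino group and one hydrogen. C6, the next carbon of the chain, is a methylene carbon: it bears H6, a second hydrogen and a methyl group. What has to happen at these atoms? C9-C1 breaks, and that cuts the acid group from the chain. C6-H6 breaks and C1-H6 forms. C9-C6 rises to a double bond. At the saddle point C1, C9, C6 and H6, the reacting atoms, form a ring of four atoms. What is new in the products? `C/[CH:6]=[CH:9]\N` has its new double bond, with the methyl group on C6 and the amino group on C9 drawn on the same side, and `O=[CH:1]O`, formic acid, has the former H6 on C1, beside the carbonyl oxygen and the hydroxyl group. On geometries from B3LYP-D3(BJ)/def2-SVP throughout: electronic energies in the gas phase, with barriers from the minimum at the reactant end of the path. Between B3LYP-D3(BJ)/def2-SVP and ωB97M-V/def2-TZVP this step's barrier moves by +0.2 kcal/mol: from 93.4 kcal/mol to 93.6 kcal/mol. For that change the class's median is +2.7 kcal/mol over 309 steps computed alike; eight of ten lie between +0.1 kcal/mol and +5.4 kcal/mol; this step lies inside that span. Add the class's median to a barrier at B3LYP-D3(BJ)/def2-SVP: in eight of ten or more of these steps the sum lay within 2.7 kcal/mol of the barrier at ωB97M-V/def2-TZVP; on a next step of the class allow for as much. With nothing added this step's barriers at B3LYP-D3(BJ)/def2-SVP and at ωB97M-V/def2-TZVP lie 0.2 kcal/mol apart; the class's median added gives a sum of 96.1 kcal/mol, 2.5 kcal/mol away: within the allowance; on this step the median added makes the miss larger, not smaller. This step belongs to the 309 steps counted.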